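`C[C:4](F)=[C:2]=O.COC(=O)OC[CH:1]=[O:6]`

Two bonds have to be made in this step: C4-C1 forms and C2-O6 forms. No bond breaks outright. C4-C2 drops to a single bond, and C1-O6 drops to a single bond. The partners are `C[C:4](F)=[C:2]=O`, whose C4 carries a methyl group and a fluorine atom, and the aldehyde `COC(=O)OC[CH:1]=[O:6]`, whose C1 carries a hydrogen and the side chain with the carbonate group. C1, C4, C2 and O6 end up linked in a ring, and C2 keeps its carbonyl oxygen. The product `COC(=O)OC[C@@H]1OC(=O)[C@]1(C)F` is a lactone with a four-membered ring.

A chemist planning this reaction asks how high the barrier is. That question opens several others. Which kind of energy is being quoted? What happens to the figure when the thermal terms go in, and how much does it depend on the way the low modes and the standard state are handled? Does the same saddle point give the same barrier at another level of theory, and what does a surrounding solvent do to it?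

Throughout, the level is ωB97M-V/def2-TZVP//B3LYP-D3(BJ)/def2-SVP in the gas phase and the energies are given in electronic energy, unless something else is named; a barrier is counted from the separated molecules. On that footing the step has a barrier of 18.2 kcal/mol in electronic energy above the separated molecules at ωB97M-V/def2-TZVP//B3LYP-D3(BJ)/def2-SVP in the gas phase.

Now we walk through the kinds of energy. With the zero-point energy included, the step shows a barrier of 19.1 kcal/mol in electronic energy with zero-point energy above the separated molecules at ωB97M-V/def2-TZVP//B3LYP-D3(BJ)/def2-SVP in the gas phase. Enthalpy puts it at a barrier of 18.5 kcal/mol in enthalpy above the separated molecules at ωB97M-V/def2-TZVP//B3LYP-D3(BJ)/def2-SVP in the gas phase. The free energy of activation is the difference in free energy between the saddle point and the starting molecules, the quantity on which a rate constant depends. The plain harmonic treatment brings a barrier of 31.9 kcal/mol in free energy (harmonic, 1 atm) above the separated molecules at ωB97M-V/def2-TZVP//B3LYP-D3(BJ)/def2-SVP in the gas phase. Handling the low modes in another way brings a barrier of 32.9 kcal/mol in free energy (low modes after Grimme, 1 atm) above the separated molecules at ωB97M-V/def2-TZVP//B3LYP-D3(BJ)/def2-SVP in the gas phase. The standard state is one more choice, and switching it gives a barrier of 30.0 kcal/mol in free energy (harmonic, 1 M) above the separated molecules at ωB97M-V/def2-TZVP//B3LYP-D3(BJ)/def2-SVP in the gas phase, or, with the other handling of the low modes, a barrier of 31.0 kcal/mol in free energy (low modes after Grimme, 1 M) above the separated molecules at ωB97M-V/def2-TZVP//B3LYP-D3(BJ)/def2-SVP in the gas phase. Seen from the level that produced the geometries, going from electronic energy to free energy (low modes after Grimme, 1 M) at B3LYP-D3(BJ)/def2-SVP in the gas phase raises the barrier, counted from the separated molecules, by 12.8 kcal/mol.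

The next thing to vary is the level of theory. Keeping the structures of the saddle point and of the minima on both sides as B3LYP-D3(BJ)/def2-SVP gave them, the barrier in electronic energy above the separated molecules in the gas phase is 12.7 kcal/mol at B3LYP-D3(BJ)/def2-SVP, 17.0 kcal/mol at B3LYP-D3(BJ)/def2-TZVP, 14.0 kcal/mol at PBE0-D3(BJ)/def2-TZVP, 20.6 kcal/mol at ωB97X-D/def2-TZVP and 18.2 kcal/mol at ωB97M-V/def2-TZVP. Set against the geometry's own level, going from B3LYP-D3(BJ)/def2-SVP to B3LYP-D3(BJ)/def2-TZVP//B3LYP-D3(BJ)/def2-SVP, in electronic energy in the gas phase, raises the barrier, counted from the separated molecules, by 4.3 kcal/mol. The same comparison continues: going from B3LYP-D3(BJ)/def2-SVP to PBE0-D3(BJ)/def2-TZVP//B3LYP-D3(BJ)/def2-SVP, in electronic energy in the gas phase, raises the barrier, counted from the separated molecules, by 1.3 kcal/mol, and going from B3LYP-D3(BJ)/def2-SVP to ωB97X-D/def2-TZVP//B3LYP-D3(BJ)/def2-SVP, in electronic energy in the gas phase, raises the barrier, counted from the separated molecules, by 7.8 kcal/mol.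

Last, the molecules are placed in a continuum. Going from the gas phase to a conductor-like polarizable continuum model of acetonitrile at B3LYP-D3(BJ)/def2-SVP, in electronic energy, raises the barrier, counted from the separated molecules, by 2.1 kcal/mol, and going from the gas phase to the SMD (solvation model based on density) continuum model of acetonitrile at B3LYP-D3(BJ)/def2-SVP, in electronic energy, raises the barrier, counted from the separated molecules, by 2.1 kcal/mol. For the other solvent on hand, going from the gas phase to a conductor-like polarizable continuum model of toluene at B3LYP-D3(BJ)/def2-SVP, in electronic energy, raises the barrier, counted from the separated molecules, by 1.1 kcal/mol, and going from the gas phase to the SMD (solvation model based on density) continuum model of toluene at B3LYP-D3(BJ)/def2-SVP, in electronic energy, raises the barrier, counted from the separated molecules, by 1.4 kcal/mol.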